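Question: what happens, bond by bond, along the path of `COC(OC)[C:7](=[C:1]=[O:10])[C:3](C)=[O:5].C[C:2]#[CH:6]>>COC(OC)[c:7]1[c:1](=[O:10])[cH:6][c:2](C)[o:5][c:3]1C`, and how high is its barrier?

In the ketene, C7 carries the dimethoxymethyl group and is joined to C3, the carbonyl carbon of the acetyl group, whose oxygen is O5. C7 is also double-bonded to C1, and C1 is double-bonded to the ketene oxygen O10. In the alkyne, a triple bond joins C2 and C6; C2 carries the methyl group and C6 carries hydrogen. Two bonds form, O5-C2 and C1-C6. The drawn product holds a six-membered ring. Its ring atoms run C7, C1, C6, C2, O5, C3, and O10 stays on C1 as a carbonyl oxygen. As drawn, from left to right, this step is a [4+2] cycloaddition of an alpha-oxoketene with an alkyne to a 4H-pyran-4-one.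

From the structures one would expect C1 to be the electrophilic site of the cumulene and to pull electron density from the alkyne. The forecaster reasoned that C6 would be the better nucleophilic end, because attack there would leave the developing positive character on C2 beside its methyl group. It expected the C1-C6 bond to be partly formed at the transition state while the O5-C2 distance would still be long. That oxygen bond was expected to close in a second, barrierless stage after the saddle point, so the path should run in two stages. The forecaster reasoned that the alkyne would be a poor partner, and that the driving force toward the product would lower the saddle. It concluded that the transition state would be central.

For the numbers, what follows is electronic energy at B3LYP-D3(BJ)/def2-SVP in the gas phase wherever nothing else is named, with each barrier counted from the complex of the two partners. By bond order is meant the Wiberg bond order in the IAO basis, by charge the IAO charge.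

For the pairs O5 with C2 and C1 with C6, 2% into the stretch of the path in which the bonds change, the electronic energy at B3LYP-D3(BJ)/def2-SVP in the gas phase stands at 13.5 kcal/mol above the complex of the two partners; O5-C2 is 2.57 Å long (bond order 0.02), C1-C6 is 2.42 Å long (0.10).

Where does the transition state lie? The transition state lies at 31% of the stretch of the path in which the bonds change. The blind forecast that the transition state would be central does not hold: judged by how far the bond changes have come, the transition state is early. The calculation gives a barrier of 19.0 kcal/mol in electronic energy above the complex of the two partners at B3LYP-D3(BJ)/def2-SVP in the gas phase, next to a barrier of 24.4 kcal/mol in electronic energy above the complex of the two partners at ωB97M-V/def2-TZVP//B3LYP-D3(BJ)/def2-SVP in the gas phase. On the height, the blind forecast of 22.0 kcal/mol for the barrier in electronic energy above the complex of the two partners at B3LYP-D3(BJ)/def2-SVP in the gas phase was 3.0 kcal/mol too high.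

Do C1-C6 and O5-C2 change together or one after the other? At the transition state, O5-C2 is less advanced than C1-C6. C1-C6 reaches half of its change at 39% of the stretch of the path in which the bonds change, and O5-C2 reaches half of its change at 64% of that stretch. As for the sequence, the blind forecast that C1-C6 would change before O5-C2 along the path holds: along the path O5-C2 lags behind C1-C6. Regarding the shape of the path, the forecast that the path would run in two stages does not hold: the path runs in one stage.

The pair O5 and C2 is the one to watch next: 73% into the stretch of the path in which the bonds change, the electronic energy at B3LYP-D3(BJ)/def2-SVP in the gas phase stands at 8.5 kcal/mol below the complex of the two partners; O5-C2 is 1.85 Å long (bond order 0.67), C1-C6 is 1.54 Å long (0.94). At 73% of that stretch the path is not yet at its end: the energy there lies 51.5 kcal/mol above the minimum at the product end of the path. The step has a reaction energy in electronic energy between the minima at the two ends of the path at B3LYP-D3(BJ)/def2-SVP in the gas phase that comes to -60.0 kcal/mol.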